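Both reactions use the same alkene, cyclopropene `C1=CC1`, and both join it to a ketene. In the methyl member that ketene is `C[C:4](C)=[C:9]=O`, and the whole reaction reads `C[C:4](C)=[C:9]=O.C1[CH:5]=[CH:7]1>>C[C:4]1(C)[C:9](=O)[C@@H:5]2C[C@H:7]12`. Two new bonds close a four-membered ring onto the three-membered one. C4-C7 forms between the substituted ketene carbon and one alkene carbon. C9-C5 forms between the carbonyl carbon and the other alkene carbon. C4-C9 drops to a single bond, and C5-C7 drops to a single bond as well.

The one change is on C4. In the chloro member one of the two methyl groups there is replaced by chlorine, giving `C[C:4](Cl)=[C:9]=O` and the product `C[C@@:4]1(Cl)[C:9](=O)[C@@H:5]2C[C@@H:7]21`. The swapped group sits directly on an atom that gains a bond, and next to C9, which gains the other. What does the swap do to the barrier? Which of the two new bonds has come further at the top of the climb, and does that answer change with the group on C4? Where does each reaction end in energy?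

A word on conventions before the energies: what follows is electronic energy at ωB97M-V/def2-TZVP on geometries from B3LYP-D3(BJ)/def2-SVP in the gas phase wherever nothing else is named, with each barrier counted from the separated molecules. According to the calculation, going from the methyl member to the chloro member lowers the barrier in electronic energy above the separated molecules at ωB97M-V/def2-TZVP//B3LYP-D3(BJ)/def2-SVP in the gas phase by 5.1 kcal/mol, from 19.2 kcal/mol to 14.1 kcal/mol.

Now the transition states, one bond at a time. The changed group stands on C4. The bond to ask about at this point is C4-C7. In the optimised structures, C4-C7 at the transition state of the methyl member, 2.93 Å, is longer than that bond at the transition state of the chloro member, 2.89 Å.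

The other new bond, C9-C5, starts one atom away from the change. Within the methyl member, C9-C5 at the transition state of the methyl member, 1.87 Å, is shorter than C4-C7, 2.93 Å. Within the chloro member, C4-C7 at the transition state of the chloro member, 2.89 Å, is longer than C9-C5, 1.90 Å.

Distances are one way to look at it; how far has each bond changed in bond order? On that count, bond orders are Wiberg bond orders in the IAO basis, at B3LYP-D3(BJ)/def2-SVP. For the first ketene, at the transition state of the methyl member, C9-C5 is further along than C4-C7. For the second, C9-C5 is further along than C4-C7 at the transition state of the chloro member. Set side by side, the two members are about the same in the share of its change in bond order that C4-C7 has made and the share of its change in bond order that C9-C5 has made, all at the transition state. As for the place of the saddle point along the path, the transition state is early in both members.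

Where does each step end? For the two bicyclic ketones, the reaction energy in electronic energy between the separate, relaxed molecules of the two sides at ωB97M-V/def2-TZVP//B3LYP-D3(BJ)/def2-SVP in the gas phase for the methyl member, -57.4 kcal/mol, is higher than that for the chloro member, -64.4 kcal/mol.

The barriers can also be taken at the level of the geometries themselves, and there the barrier in electronic energy above the separated molecules at B3LYP-D3(BJ)/def2-SVP in the gas phase for the chloro member, 9.2 kcal/mol, is lower than that for the methyl member, 14.0 kcal/mol.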